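`Fc1ccccc1[C:3]#[N+:6][CH-:7][C:9]1=[C:2]([CH3:10])CCC1`

Notes on this step. H10-C10 has to break and H10-C3 has to form. Here is the reaction as drawn, with labels: `Fc1ccccc1[C:3]#[N+:6][CH-:7][C:9]1=[C:2]([CH3:10])CCC1>>Fc1ccccc1/[CH:3]=[N:6]/[CH:7]=[C:9]1/CCC[C:2]1=[CH2:10]`. The step drawn here, read from left to right, is a [1,6] shift of hydrogen from a methyl group, cis to the dipole on the far carbon of the vinyl group, to the nitrile carbon of a C-vinyl nitrile ylide, giving a 2-azatriene.

Reading the left side atom by atom: C3 is the nitrile carbon, bonded to the ortho-fluorophenyl ring and triple-bonded to N6, which has the formal plus charge. C7 has the formal minus charge, carries one hydrogen and joins N6 to C9. C9 and C2 are the two alkene carbons of a five-membered ring. C2 also carries the methyl carbon C10, and H10 is one of the three hydrogens on C10. So the chain from C10 to C3 runs through C2, C9, C7 and N6, and H10 has to get from one end of that chain to the other.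

Now the right side. The former H10 is bonded to C3, and the formal charges are gone. C2-C9 drops to a single bond, and C3-N6 drops from a triple to a double bond. C9-C7 rises to a double bond, and C10-C2 rises to a double bond, which leaves C10 as a methylene end on the ring. The ring is still five-membered, with the same three methylene carbons drawn on both sides. The fluorophenyl ring is drawn alike on both sides too. H10 is the one atom that changes its partner; every other atom stays attached to the same neighbours.

Time to put energies on this. The level is B3LYP-D3(BJ)/def2-SVP in the gas phase, the energies are given in electronic energy and a barrier is counted from the minimum at the reactant end of the path, unless something else is named. By bond order is meant the Wiberg bond order in the IAO basis, by charge the IAO charge.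

Watch H10 between C10 and C3: once 26% of the stretch of the path in which the bonds change lies behind, the electronic energy at B3LYP-D3(BJ)/def2-SVP in the gas phase has come to 6.3 kcal/mol above the minimum at the reactant end of the path; H10-C3 measures 1.96 Å (bond order 0.07), H10-C10 measures 1.12 Å (0.87).

How high does the path go? The calculation gives a barrier that comes to 11.6 kcal/mol above the minimum at the reactant end of the path, in electronic energy at B3LYP-D3(BJ)/def2-SVP in the gas phase. Right beside it stands a barrier that comes to 15.4 kcal/mol above the minimum at the reactant end of the path, in electronic energy at ωB97M-V/def2-TZVP//B3LYP-D3(BJ)/def2-SVP in the gas phase. The path runs in one stage.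

Where does the transition state lie? The transition state is reached at 64% of the stretch of the path in which the bonds change. How far have the bond changes come there? Judged by how far the bond changes have come at the transition state, 43% on average (under 40% early, over 60% late), the transition state is central; the per cent of the stretch says where it lies on the way, which is another measure.

Back to H10, with C3 and C10 again the atoms to look at, now at the top of the path: once 64% of the stretch of the path in which the bonds change lies behind, the electronic energy at B3LYP-D3(BJ)/def2-SVP in the gas phase has come to 11.6 kcal/mol above the minimum at the reactant end of the path; H10-C3 measures 1.42 Å (bond order 0.39), H10-C10 measures 1.30 Å (0.53).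

At 64% of that stretch the path is not yet at its end: the energy there lies 30.6 kcal/mol above the minimum at the product end of the path. The step has a reaction energy that comes to -19.0 kcal/mol between the minima at the two ends of the path, in electronic energy at B3LYP-D3(BJ)/def2-SVP in the gas phase.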